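Student: In this fragmentation, what moves where, and how high does the path go on the way?

Start with what the drawing shows. The reactant is `N[CH:1]([NH:2][OH:4])[CH:5](O)O`. C1 is a carbon that bears an amino group, the nitrogen N2 and the carbon C5. N2 carries the oxygen O4, and O4 carries the hydrogen H4. C5 bears two hydroxyl groups. On the product side stand `O[CH2:5]O` and `[NH2+]=[CH:1][NH:2][O-:4]`. Reading one side against the other, C5-C1 breaks, O4-H4 breaks and C5-H4 forms. The hydrogen leaves the oxygen and ends on the departing carbon. The fragment that stays is drawn with a positive charge on the former amino nitrogen and a negative charge on O4.

Now to what somebody would expect with only these drawings at hand. The forecaster reasoned that H4 could land on C5 only once that carbon had taken up the electron pair of the breaking carbon-carbon bond. It therefore expected C5-C1 to change before C5-H4. The forecaster pictured the path as two stages through one transition state, and it expected the heavy-atom bond to stretch and the hydrogen then to hop. The forecaster thought that products with separated charges would lie high without a solvent, so it expected a late transition state. The forecaster concluded that the barrier should stand close above the reaction energy.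

Before following the path, two conventions. First, the charges are IAO charges and the bond orders are of Wiberg's kind, in the IAO basis. Second, unless something else is named, an energy here is an electronic energy at B3LYP-D3(BJ)/def2-SVP in the gas phase, and a barrier is counted from the minimum at the reactant end of the path.

Where is the top of the path, and where do the three bonds stand there? Look at the gap between the two carbons and at the position of H4 between O4 and C5: 68% into the stretch of the path in which the bonds change, the electronic energy at B3LYP-D3(BJ)/def2-SVP in the gas phase stands at 53.8 kcal/mol above the minimum at the reactant end of the path; C5-H4 is 1.59 Å long (bond order 0.32), C5-C1 is 2.41 Å long (0.29), O4-H4 is 1.11 Å long (0.58). As to the place of this saddle point, the blind forecast that the transition state would be late does not hold: judged by how far the bond changes have come, the transition state is central.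

Next, the two bonds to the hydrogen. The calculation finds that along the path C5-H4 and O4-H4 change together. On the sequence of the carbon-carbon bond and the new bond to hydrogen, the blind forecast that C5-C1 would change before C5-H4 along the path has the numbers leaning its way: they put C5-C1 ahead, though not by enough on every measure for a firm call. The forecast that the path would run in two stages does not hold: along the path the bonds change in one stage.

Now go on to the product end and look at the same three distances again, with the hydrogen now on the carbon side: 99% into the stretch of the path in which the bonds change, the electronic energy at B3LYP-D3(BJ)/def2-SVP in the gas phase stands at 25.7 kcal/mol above the minimum at the reactant end of the path; C5-H4 is 1.10 Å long (bond order 0.86), C5-C1 is 2.63 Å long (0.02), O4-H4 is 1.70 Å long (0.09). At this level, the top of the path stands further above the product end than the forecast of a barrier close above the reaction energy suggested.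

How high is the climb, then? The path's own top corresponds to a 53.8 kcal/mol barrier in electronic energy above the minimum at the reactant end of the path at B3LYP-D3(BJ)/def2-SVP in the gas phase. An energy at the second level on the same geometries comes out as a 60.7 kcal/mol barrier in electronic energy above the minimum at the reactant end of the path at ωB97M-V/def2-TZVP//B3LYP-D3(BJ)/def2-SVP in the gas phase. Concerning the height, the blind forecast of 45.0 kcal/mol for the barrier in electronic energy above the minimum at the reactant end of the path at B3LYP-D3(BJ)/def2-SVP in the gas phase lies 8.8 kcal/mol under the calculated value.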